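Which bonds change in `COc1cccc(/[CH:1]=[CH:9]/[CH2:7][O:6][C:3]#[N:5])c1>>COc1cccc([C@@H:1]([CH:9]=[CH2:7])[N:5]=[C:3]=[O:6])c1`, and what does the barrier of this step come to?

The ring of reacting atoms at the saddle point has six members: C1, C9, C7, O6, C3 and N5, with N5-C1 as the bond that closes it. As drawn, from left to right, this step is a [3,3]-sigmatropic rearrangement of an allylic cyanate or thiocyanate to an isocyanate or isothiocyanate.

The reactant carries a benzene ring with two substituents meta to each other: a methoxy group and a three-carbon chain. C1 is the chain carbon on the benzene ring. It bears one hydrogen and is double-bonded to C9, which also bears one hydrogen, and this double bond is drawn trans. C7 is a methylene carbon joined to C9 and to O6. O6 links C7 to C3, and C3 is triply bonded to N5. C3 and N5 are the cyano group on O6. The methoxy group and the benzene ring take part in none of the changes, and no bond to hydrogen changes: C1 and C9 keep one hydrogen each, and C7 keeps two.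

One bond forms and one breaks. N5-C1 forms, and O6-C7 breaks. C9-C1 drops to a single bond, and C7-C9 rises to a double bond. C3-O6 rises to a double bond. N5-C3, a triple bond in the reactant, is a double bond in the product.

New in the product are the nitrogen on C1, the terminal vinyl group and the isocyanate group. C1 now bears the benzene ring, one hydrogen, N5 and C9, and it is a stereocentre, drawn with one configuration. C7 is now a methylene end, and O6 stands on C3 alone.

B3LYP-D3(BJ)/def2-SVP, gas phase, for energies, geometries and harmonic frequencies alike; in this class one molecule passes through the saddle point, and both barriers count from the reactant at its lowest located minimum. Vibrations keep half a quantum each even at absolute zero: the zero-point energy; its change on the way to the saddle point goes into the barrier. In electronic energy 12.4 kcal/mol, with zero-point energy 11.1 kcal/mol: this reaction's correction comes to -1.3 kcal/mol. 168 reactions of the class are counted: their median correction is -0.9 kcal/mol, and four of five run from -1.4 kcal/mol to -0.6 kcal/mol. A margin of 0.5 kcal/mol around the electronic barrier less 0.9 kcal/mol took in at least four in five of these reactions: keep it for a further reaction. 12.4 kcal/mol less 0.9 kcal/mol leaves 11.5 kcal/mol; computed: 11.1 kcal/mol; the gap, 0.4 kcal/mol, lies inside the margin.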